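Start with the six-membered ring of `FC(F)(F)[C:1]1=[CH:4][C@@H:6](c2ccccc2)[N:5]=[N:9][CH2:2]1`. C6 carries a phenyl group and one hydrogen, and it is bonded to N5. C2 is a methylene carbon bonded to N9, and a double bond joins N5 to N9. C1, the ring neighbour of C2, carries the trifluoromethyl group and is double-bonded to C4, and C4 is the ring neighbour of C6.

The step as drawn is `FC(F)(F)[C:1]1=[CH:4][C@@H:6](c2ccccc2)[N:5]=[N:9][CH2:2]1>>FC(F)(F)[C:1](/[CH:4]=[CH:6]\c1ccccc1)=[CH2:2].[N:5]#[N:9]`.

As drawn, from left to right, this step is a retro-Diels-Alder loss of dinitrogen from a 3,6-dihydropyridazine to a diene.

C6-N5 and C2-N9 break, and the two nitrogens leave as dinitrogen. C6-C4 rises to a double bond, C1-C2 rises to a double bond, N5-N9 rises to a triple bond, and C4-C1 drops to a single bond. The saddle point and the minima on both sides were optimised at B3LYP-D3(BJ)/def2-SVP in the gas phase. Every other level named below is a single point on those geometries.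

How high is the barrier at the level of the geometry? Unless something else is named, an energy here is an electronic energy at B3LYP-D3(BJ)/def2-SVP in the gas phase, and a barrier is counted from the reactant at its lowest located minimum. The calculation finds a barrier of 8.9 kcal/mol in electronic energy above the reactant at its lowest located minimum at B3LYP-D3(BJ)/def2-SVP in the gas phase.

What do the other levels give on those geometries? With the basis set of the geometry kept, the same geometries carry a barrier of 12.9 kcal/mol in electronic energy above the reactant at its lowest located minimum at PBE0-D3(BJ)/def2-SVP//B3LYP-D3(BJ)/def2-SVP in the gas phase. The other basis set of this series enters with a barrier of 11.6 kcal/mol in electronic energy above the reactant at its lowest located minimum at M06-2X/def2-TZVP//B3LYP-D3(BJ)/def2-SVP in the gas phase. Beside it stands a barrier of 13.2 kcal/mol in electronic energy above the reactant at its lowest located minimum at ωB97M-V/def2-TZVP//B3LYP-D3(BJ)/def2-SVP in the gas phase.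

What separates the two ends of the step, with the diene and dinitrogen as molecules apart? The level of the geometry has a -30.5 kcal/mol reaction energy in electronic energy between the separate, relaxed molecules of the two sides at B3LYP-D3(BJ)/def2-SVP in the gas phase. In the same order as the barriers, the other levels on the same geometries open with a -22.7 kcal/mol reaction energy in electronic energy between the separate, relaxed molecules of the two sides at PBE0-D3(BJ)/def2-SVP//B3LYP-D3(BJ)/def2-SVP in the gas phase. Then comes a -36.9 kcal/mol reaction energy in electronic energy between the separate, relaxed molecules of the two sides at M06-2X/def2-TZVP//B3LYP-D3(BJ)/def2-SVP in the gas phase. The series closes with a -35.6 kcal/mol reaction energy in electronic energy between the separate, relaxed molecules of the two sides at ωB97M-V/def2-TZVP//B3LYP-D3(BJ)/def2-SVP in the gas phase.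

How far does each barrier stand from the one at the level of the geometry? Taking the levels in that order once again, in electronic energy in the gas phase, the change from B3LYP-D3(BJ)/def2-SVP to PBE0-D3(BJ)/def2-SVP//B3LYP-D3(BJ)/def2-SVP raises the barrier, counted from the reactant at its lowest located minimum, by 4.0 kcal/mol. Next, in electronic energy in the gas phase, the change from B3LYP-D3(BJ)/def2-SVP to M06-2X/def2-TZVP//B3LYP-D3(BJ)/def2-SVP raises the barrier, counted from the reactant at its lowest located minimum, by 2.8 kcal/mol. Finally, in electronic energy in the gas phase, the change from B3LYP-D3(BJ)/def2-SVP to ωB97M-V/def2-TZVP//B3LYP-D3(BJ)/def2-SVP raises the barrier, counted from the reactant at its lowest located minimum, by 4.4 kcal/mol.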